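`C/[N:8]=[C:2](\c1ccc(Br)cc1)[O:5][C:4](C)=O`

The drawing puts a methyl group on N8, a para-bromophenyl ring on C2, and a methyl group and a carbonyl oxygen on C4: `C/[N:8]=[C:2](\c1ccc(Br)cc1)[O:5][C:4](C)=O>>C[N:8]([C:2](c1ccc(Br)cc1)=[O:5])[C:4](C)=O`. The step drawn here, read from left to right, is a Mumm rearrangement.

In the reactant, C2 and N8 are joined by a double bond. C2 also carries O5, and O5 carries C4, so a single oxygen links the carbon of that double bond to an acetyl group. O5 has two single bonds, one to C2 and one to C4. N8 has the methyl group and its double bond to C2, and it has no bond to C4 as drawn. The drawing also fixes the geometry at the double bond: the methyl group on N8 and O5 stand on opposite sides of it, and the methyl group and the para-bromophenyl ring stand on the same side. Going from C4 to N8 along the chain means passing through O5 and C2.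

Four bonds change in this one step, which takes one molecule to one molecule of the same formula. The new bond N8-C4 forms and O5-C4 breaks, so the acetyl group passes from O5 to N8. C2-O5 rises to a double bond, and C2-N8 drops to a single bond. In the product, N8 bears three carbon groups: the methyl group, the acetyl group through C4, and the para-bromobenzoyl group through C2, where O5 is now a carbonyl oxygen. No hydrogen changes place, and the para-bromophenyl ring stays on C2.

Barriers from the reactant at its lowest located minimum, in electronic energy, in the gas phase, on geometries optimised at B3LYP-D3(BJ)/def2-SVP. Between B3LYP-D3(BJ)/def2-SVP and ωB97M-V/def2-TZVP this step's barrier moves by +2.6 kcal/mol: from 17.3 kcal/mol to 19.9 kcal/mol. That move has a median of +1.9 kcal/mol in its class (52 steps computed alike) and runs from +0.8 kcal/mol to +2.8 kcal/mol in eight of ten: this step lies inside that span. For a next step of this class computed alike: add the class's median to the barrier at B3LYP-D3(BJ)/def2-SVP and allow for 1.1 kcal/mol: in eight of ten or more of these steps the sum lay that near the barrier at ωB97M-V/def2-TZVP. This step's own sum, 19.2 kcal/mol, misses its barrier at ωB97M-V/def2-TZVP by 0.7 kcal/mol: within the allowance; taken as it is, the barrier at B3LYP-D3(BJ)/def2-SVP misses that at ωB97M-V/def2-TZVP by 2.6 kcal/mol; this step is one of the 52 steps counted.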